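Of the bonds to be made and broken in `Clc1ccccc1-c1ccc[c:4]([N:3]=[N+:5]=[N-:8])[n:6]1>>Clc1ccccc1-c1ccc[c:4]2[n:3][n:5][n:8][n:6]12`, the drawing holds one, the new bond N6-N8. As drawn, from left to right, this step is an azide-tetrazole ring closure. The reactant is a pyridine with two substituents, one on each carbon flanking the ring nitrogen N6. C4 bears the azide chain, in which N3 is bonded to C4, N5 is the central nitrogen with a formal positive charge, and N8 is the terminal nitrogen with a formal negative charge. The other carbon next to N6 bears a phenyl ring, and that phenyl ring has a chlorine on the carbon adjacent to the link between the two rings. N6 has two ring neighbours in the reactant and no formal charge, while N8 is bonded to N5 alone. The new bond joins these two nitrogens, giving N6 a third bond partner and N8 a second, and the product as drawn carries no formal charges. No bond breaks as drawn. The product has a five-membered ring made of C4, N3, N5, N8 and N6, four nitrogens and one carbon, and this ring shares the two atoms C4 and N6 with the six-membered ring of the former pyridine. C4-N3, a single bond out of the ring in the reactant, gains double-bond character as a member of the new ring. N5-N8, the outer link of the azide chain, becomes a ring bond in the product. Every barrier here is an electronic energy at B3LYP-D3(BJ)/def2-SVP; no structure was relaxed in a solvent model: each such model acts on the gas-phase geometries as they are; as its zero a barrier has the reactant at its lowest located minimum. For this step a barrier of 20.5 kcal/mol in the gas phase stands beside one of 19.8 kcal/mol in a conductor-like polarizable continuum model of toluene; the shift with the change of medium is -0.7 kcal/mol. With 414 steps of this class counted, this change of medium moves the barrier by -0.6 kcal/mol in the median; -0.9 kcal/mol to -0.2 kcal/mol covers eight of ten steps; this step belongs to those counted and lies within that span. Turning to a further step of this class, the estimate of the barrier in the conductor-like model of toluene is the value in the gas phase less 0.6 kcal/mol, plus or minus 0.4 kcal/mol, the farthest that the span runs from its median; what the margin covers is the shift's spread among the counted steps, not a model's error; with 0.4 kcal/mol of margin on 0.6 kcal/mol, eight cases of ten share the sign of the shift, while its size runs from -0.9 kcal/mol to -0.2 kcal/mol. On the present step 20.5 kcal/mol less 0.6 kcal/mol comes out at 19.9 kcal/mol; in the conductor-like model of toluene the calculation finds 19.8 kcal/mol, a distance of 0.1 kcal/mol, inside the margin; with nothing taken off the gap would be 0.7 kcal/mol.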